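`C=C[N:5]=[N+:6]=[N-:1].Fc1cccc([C:7]#[CH:8])c1>>C=C[n:5]1[n:6][n:1][c:7](-c2cccc(F)c2)[cH:8]1`

`C=C[N:5]=[N+:6]=[N-:1].c1coc([C:7]#[CH:8])n1>>C=C[n:5]1[n:6][n:1][c:7](-c2ncco2)[cH:8]1`

Read from left to right, both reactions drawn here are of one class: each is a 1,3-dipolar cycloaddition of an azide to an alkyne.

The two reactions differ in one place, the group on C7 of the alkyne: the 3-fluorophenyl member carries a benzene ring with one fluorine there, and the oxazol-2-yl member carries an oxazole ring. In the 3-fluorophenyl member, the fluorine stands meta to the ring carbon joined to C7. In the oxazol-2-yl member, C7 is joined to the ring carbon that lies between the ring oxygen and the ring nitrogen. The azide is the same in both: vinyl azide, a chain of three nitrogens, N5, N6 and N1, with the vinyl group on N5 and N1 at the free end. Each alkyne is terminal, with its triple bond between C7 and C8 and a hydrogen on C8. In both members two bonds form, N5-C8 and N1-C7, and no bond is drawn as breaking. C8-C7 stays in place as a ring bond. The changed group stands directly on an atom of a new bond, N1-C7. Each product is a triazole, a ring of five atoms in the order N5, N6, N1, C7, C8, and C8 still carries its hydrogen.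

Two barriers that lie 1.0 kcal/mol or less apart count as too close to call; no structure is optimised anew for either level: the geometries are those of B3LYP-D3(BJ)/def2-SVP; every barrier below is an electronic energy in the gas phase; the two barriers have one kind of zero: the separated molecules. At M06-2X/def2-TZVP, the 3-fluorophenyl member has a barrier of 24.0 kcal/mol and the oxazol-2-yl member one of 22.4 kcal/mol: the oxazol-2-yl member has the lower one, by 1.6 kcal/mol. At ωB97M-V/def2-TZVP the calculation gives 21.5 kcal/mol for the 3-fluorophenyl member and 20.0 kcal/mol for the oxazol-2-yl member; between the two lies a gap of 1.5 kcal/mol, the oxazol-2-yl member being the lower. Going from M06-2X/def2-TZVP to ωB97M-V/def2-TZVP, the barrier of the 3-fluorophenyl member moves by -2.5 kcal/mol, that of the oxazol-2-yl member by -2.4 kcal/mol; with its sign, as the oxazol-2-yl member's barrier less the 3-fluorophenyl member's, the gap reads -1.6 kcal/mol and then -1.5 kcal/mol: a move of 0.1 kcal/mol. Among 420 counted pairs that 327 reactions of the class form, a gap moves by 0.1 kcal/mol in the median where a barrier moves by 2.6 kcal/mol (sizes alone), and by 0.3 kcal/mol or less in eight pairs of ten; the order that is called at M06-2X/def2-TZVP, in 229 pairs, stands at ωB97M-V/def2-TZVP in 217, is turned round in none and is too close to call in 12; this pair is among those counted. If a further pair of this class is in question, the gap at M06-2X/def2-TZVP stands for the gap at ωB97M-V/def2-TZVP, give or take 0.3 kcal/mol in eight cases of ten; the barriers themselves move at least twice as far: 2.6 kcal/mol in the median against 0.1 kcal/mol; how true either level is lies outside these numbers. The gap of this pair moves by 0.1 kcal/mol, which lies within the 0.3 kcal/mol of eight in ten; the pair's order holds: the oxazol-2-yl member has the lower barrier at M06-2X/def2-TZVP and at ωB97M-V/def2-TZVP.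

How often such an estimate holds was counted on some computed cases of the class; for further cases it may hold less often.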